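The groups at the reacting atoms can be read straight off the drawing: `CC(C)O[C:1](/[CH:9]=[N:5]/C)=[C:7](C)[CH3:6]>>CC(C)O/[C:1](=[CH:9]/[NH:5]C)[C:7](C)=[CH2:6]`. As drawn, from left to right, this step is a [1,5] sigmatropic shift of hydrogen from a methyl group, cis to the imine carbon and facing the lone pair of nitrogen, to the nitrogen of a 1-azadiene, giving a dienamine. C7 carries two methyl groups, and C6 is one of them, with H6 among its three hydrogens. C7 is double-bonded to C1, which bears an isopropoxy group through its oxygen and is joined on its other side to C9. C9 carries one hydrogen and is double-bonded to N5. N5 bears a methyl group and has no hydrogen of its own. The reactant is neutral and open-chain, with the chain C6, C7, C1, C9, N5 running from the carbon that gives up H6 to the nitrogen that takes it. H6-C6 breaks and H6-N5 forms. Along the chain, C6-C7 rises to a double bond, C7-C1 drops to a single bond, C1-C9 rises to a double bond and C9-N5 drops to a single bond. The product carries a methylene end at C6 and a nitrogen, N5, that bears H6 beside its methyl group. Gas phase, electronic energies, barriers from the reactant at its lowest located minimum; the geometries come from B3LYP-D3(BJ)/def2-SVP. This step's barrier is 31.6 kcal/mol at M06-2X/def2-TZVP and 32.5 kcal/mol at ωB97M-V/def2-TZVP: it moves by +0.9 kcal/mol. In its class 193 steps are computed alike, median move +0.5 kcal/mol; the middle eight tenths reach from +0.2 kcal/mol to +0.8 kcal/mol: this step lies over the upper end of that span. For a next step of this class computed alike, add the class's median to its barrier at M06-2X/def2-TZVP and allow 0.3 kcal/mol either way for the barrier at ωB97M-V/def2-TZVP: it held in eight of ten or more of these steps. Left as it stands, this step's 31.6 kcal/mol at M06-2X/def2-TZVP lies 0.9 kcal/mol from its barrier at ωB97M-V/def2-TZVP; after the median is added the sum, 32.1 kcal/mol, stands 0.4 kcal/mol away, outside the allowance. This step is itself among the 193 steps counted.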